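Exam question: describe how the two molecules of this step turn into the ring, bond by bond, and state where the transition state lies and how high the barrier stands.

Start at the reactant end of the path, where the reaction as drawn is `C/[N+:5]([CH2-:8])=[CH:3]\C.C[C:6](C)=[CH:1]OC(F)(F)F>>C[N:5]1[CH2:8][C:6](C)(C)[C@@H:1](OC(F)(F)F)[C@H:3]1C`. The step drawn here, read from left to right, is a 1,3-dipolar cycloaddition of an azomethine ylide to an alkene.

In the ylide, N5 bears a formal positive charge and a methyl group; it is double-bonded to C3, which carries a methyl group and a hydrogen, and single-bonded to C8, a methylene end with a formal negative charge. In the alkene, C1 carries the trifluoromethoxy group and a hydrogen and is double-bonded to C6, which carries two methyl groups. C3 and C8 are the two ends of the ylide, joined through N5, and C1 and C6 are the two carbons of the alkene double bond. Two bonds form: C3-C1 and C8-C6. C3-N5 drops to a single bond, and C1-C6 drops to a single bond. These changes close a ring of five atoms in the product, with N5, C8, C6, C1 and C3 in that order around it, and the product as drawn carries no formal charges. N5, C3 and C6 keep their methyl groups, and C1 keeps the trifluoromethoxy group.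

For the energies along the way, here the level is B3LYP-D3(BJ)/def2-SVP in the gas phase, energies are told in electronic energy and a barrier is measured from the complex of the two partners, save where something else is named. For the bonds, the charges are IAO charges and the bond orders are of Wiberg's kind, in the IAO basis. The path runs in one stage.

The distances to watch are C3-C1 and C8-C6: once 25% of the stretch of the path in which the bonds change lies behind, the electronic energy at B3LYP-D3(BJ)/def2-SVP in the gas phase has come to 3.1 kcal/mol above the complex of the two partners; C3-C1 measures 2.58 Å (bond order 0.15), C8-C6 measures 2.60 Å (0.16).

Where on the path does the transition state lie? The transition state is reached at 34% of the stretch of the path in which the bonds change. Its shape is endo: C1, C3, C6, C8 and N5 form a ring of five atoms.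

How high does the transition state stand? The calculation finds a barrier that comes to 3.4 kcal/mol above the complex of the two partners, in electronic energy at B3LYP-D3(BJ)/def2-SVP in the gas phase. Beside it stands a barrier that comes to 4.5 kcal/mol above the complex of the two partners, in electronic energy at ωB97M-V/def2-TZVP//B3LYP-D3(BJ)/def2-SVP in the gas phase.

How far have the bond changes come there? Judged by how far the bond changes have come at the transition state, 21% on average (under 40% early, over 60% late), the transition state is early; the per cent of the stretch says where it lies on the way, which is another measure.

Then look again at C3-C1 and C8-C6: once 97% of the stretch of the path in which the bonds change lies behind, the electronic energy at B3LYP-D3(BJ)/def2-SVP in the gas phase has come to 44.0 kcal/mol below the complex of the two partners; C3-C1 measures 1.74 Å (bond order 0.89), C8-C6 measures 1.69 Å (0.91). At 97% of that stretch the path is not yet at its end: the energy there lies 14.4 kcal/mol above the minimum at the product end of the path. The step has a reaction energy that comes to -58.4 kcal/mol between the minima at the two ends of the path, in electronic energy at B3LYP-D3(BJ)/def2-SVP in the gas phase. On the same geometries the more reliable ωB97M-V/def2-TZVP gives this step a reaction energy of -67.0 kcal/mol.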